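Between `[CH:6]#[N+:1][NH-:4]` and `Clc1ccccc1C[C:9]#[CH:8]` two bonds have to be made, and the labels leave a choice: C6 and N4 stand on one molecule, C8 and C9 on the other. What has to be known at the outset is which atom goes to which. C9 carries the methylene group that links it to the chlorinated benzene ring, and C8 carries a hydrogen.

One pairing makes C6-C9 and N4-C8: `[CH:6]#[N+:1][NH-:4].Clc1ccccc1C[C:9]#[CH:8]>>Clc1ccccc1C[c:9]1[cH:6][n:1][nH:4][cH:8]1`. Here the substituted carbon C9 ends up bonded to carbon, and this is the substituted carbon at carbon path. The other pairing makes C6-C8 and N4-C9: `[CH:6]#[N+:1][NH-:4].Clc1ccccc1C[C:9]#[CH:8]>>Clc1ccccc1C[c:9]1[nH:4][n:1][cH:6][cH:8]1`. Here C9 ends up bonded to nitrogen, and this is the substituted carbon at nitrogen path. Each product has C6, N1, N4, C8 and C9 in one ring of five atoms, with N1 bonded to both C6 and N4. Neither drawing shows a bond lost outright, so the question is one of pairing alone.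

A sceptic wants several things settled before saying anything about these two routes. How far apart are the reacting atoms at each transition state? How much of each new bond exists there? How high is each barrier? In the calculation, the reacting atoms form a ring of five atoms at the saddle point of each path.

Begin with the substituted carbon at carbon path and the distances across its forming ring. The optimised structure has lengths of 2.32 Å for C6-C9 and 2.38 Å for N4-C8 at the transition state of the substituted carbon at carbon path. Distances alone leave open how much of a bond is present, and a second measure is needed. Throughout, by bond order is meant the Wiberg bond order in the IAO basis, at B3LYP-D3(BJ)/def2-SVP. On that measure, C6-C9 has covered 18% of the way to its product bond order at the transition state of the substituted carbon at carbon path, and N4-C8 has covered 17% of the way to its product bond order.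

Those two questions now go to the substituted carbon at nitrogen path. Its saddle point has lengths of 2.31 Å for C6-C8 and 2.46 Å for N4-C9 at the transition state of the substituted carbon at nitrogen path. In bond order, C6-C8 has covered 18% of the way to its product bond order, and N4-C9 has covered 14% of the way to its product bond order.

Next comes the height of each barrier, and a convention has to be fixed for it. The setting, unless another is named: electronic energy, ωB97M-V/def2-TZVP//B3LYP-D3(BJ)/def2-SVP, the gas phase, with a barrier measured from the separated molecules. Set side by side, the barrier in electronic energy above the separated molecules at ωB97M-V/def2-TZVP//B3LYP-D3(BJ)/def2-SVP in the gas phase on the substituted carbon at nitrogen path, 9.9 kcal/mol, and that on the substituted carbon at carbon path, 9.0 kcal/mol, are about the same. How wide is the gap between them? The barrier in electronic energy above the separated molecules at ωB97M-V/def2-TZVP//B3LYP-D3(BJ)/def2-SVP in the gas phase of the substituted carbon at carbon path and that of the substituted carbon at nitrogen path lie 0.9 kcal/mol apart, which counts as about the same. Can a gap of that size separate the two routes? The substituted carbon at carbon path and the substituted carbon at nitrogen path lie too close to name a winner.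

What can be said of the transition states themselves? Where do they stand on the way from the starting molecules to the products? The transition state is early in both paths. Is one new bond of the substituted carbon at carbon path ahead of the other? C6-C9 and N4-C8 are about equally far along at the transition state of the substituted carbon at carbon path.

The two products are different molecules with one formula, and each path has its end point to account for. What separates them in energy? The reaction energy in electronic energy between the separate, relaxed molecules of the two sides at ωB97M-V/def2-TZVP//B3LYP-D3(BJ)/def2-SVP in the gas phase on the substituted carbon at carbon path, -109.6 kcal/mol, is higher than that on the substituted carbon at nitrogen path, -112.0 kcal/mol.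

A sceptic also asks for a second reading of both barriers, and here the barrier in electronic energy above the separated molecules at B3LYP-D3(BJ)/def2-SVP in the gas phase on the substituted carbon at nitrogen path, 6.9 kcal/mol, and that on the substituted carbon at carbon path, 6.0 kcal/mol, are about the same.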